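`C[C@@:8](O)([C:9]#N)[C:1](N)=[O:3]`

C1, C8, C9 and O3 are the atoms between which bonds are made and broken in `C[C@@:8](O)([C:9]#N)[C:1](N)=[O:3]>>C[C@:8]1(O)[O:3][C@:1]1(N)[C:9]#N`. This step is classed by the bonds that change in it: a carbon-carbon bond forms, a carbon-oxygen bond forms, a carbon-carbon bond breaks and a carbon-oxygen double bond becomes a single bond; the other members are steps that start from one molecule, taken from two public data sets and computed anew, that share this pattern. The sorting looks at the changing bonds and at which of them share an atom, at nothing beyond in the molecule; the members hold up to 10 non-hydrogen atoms. The reactant is an open-chain, neutral molecule with one stereocentre, C8. C8 carries a methyl group, a hydroxyl group, the cyano group through its carbon C9, and C1. C1 is the carbon of an amide group: it bears an amino group and is double-bonded to O3. The cyano group changes its carbon partner: C8-C9 breaks and C1-C9 forms, with C9 as the atom that is handed from C8 to C1. The amide oxygen O3 takes on a second carbon partner: C8-O3 forms, and C1-O3 drops to a single bond. At the saddle point the reacting atoms form a ring of four atoms. The product is an isomer of the reactant, and what is new in it is a three-membered ring of C1, C8 and O3, an epoxide. C1 now bears the amino and cyano groups, C8 the methyl and hydroxyl groups, and C1 is a second stereocentre beside C8. Gas phase, electronic energies, barriers from the minimum at the reactant end of the path; the geometries come from B3LYP-D3(BJ)/def2-SVP. This step's barrier is 78.5 kcal/mol at B3LYP/def2-SVP and 78.4 kcal/mol at B3LYP-D3(BJ)/def2-SVP: it moves by -0.1 kcal/mol. That move has a median of -0.1 kcal/mol in its class (119 steps computed alike) and runs from -1.0 kcal/mol to +0.4 kcal/mol in eight of ten: this step lies inside that span. In the median the class hardly moves, by -0.1 kcal/mol: what matters is the allowance; for a next step computed alike expect the barrier at B3LYP-D3(BJ)/def2-SVP within 0.9 kcal/mol of its barrier at B3LYP/def2-SVP plus the class's median: the sum lay that near in eight of ten or more of the steps counted. If nothing is added, this step's barrier at B3LYP/def2-SVP is 0.1 kcal/mol off the one at B3LYP-D3(BJ)/def2-SVP; adding the median gives 78.4 kcal/mol and leaves 0.0 kcal/mol: within the allowance. This step is itself among the 119 steps counted.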